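I look first at the groups beside each turning bond. `[Cl:4][c:6]1cc(c[cH:8][c:5]1-[c:2]1[c:7](cc2c([n:3]1)OC(C[C@H]2NC(c1n[nH]c(n1)C)=O)(C)C)-[c:1]1ccc(Cl)cc1)Cl` is molecule A, and there a pyridine ring joins a dichlorophenyl ring through C5-C2. Of the four atoms beside the axis of molecule A, C7 bears an aryl ring, N3 is bare, C6 bears a chlorine and C8 bears a hydrogen. `c1cc(cc[c:11]1-[n:14]1[c:9](-[c:10]2[cH:16]ccc[c:15]2Cl)[n:12]c(C(F)(F)F)c1)-c1cccc(S(C)(=O)=O)c1` is molecule B, and there an imidazole ring joins a chlorophenyl ring through C9-C10. Of the four atoms beside the axis of molecule B, N14 bears an aryl ring, N12 is bare, C15 bears a chlorine and C16 bears a hydrogen. Both energies and geometries were produced by OrbMol v2 (a neural network potential). I read the same pattern of neighbours on the two axes. The difference lies in the ring that carries the nitrogen. C2 sits in a six-membered ring, and C9 sits in a five-membered ring. The step, each time, is a biaryl-type turn through the plane. I picture each pair of rings passing through one shared plane, with a neighbour on each edge.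

I walk molecule A through its turn. At the saddle point C6 of molecule A faces N3 and C8 faces C7. Where C6 of molecule A passes N3, Cl4···N3 closes to 2.80 Å at the saddle point. The angle between the two ring planes of molecule A moves from about 70° through 1° in the transition structure to about 70°. The group joined through C7-C1 of molecule A turns as well. That group is a chlorophenyl ring, with its chlorine opposite C1. Barriers start from the first minimum, in gas-phase electronic energy. My number for this climb is a saddle point 13.1 kcal/mol above the start for molecule A. One starting conformer of each molecule was followed. I note the balance of the two ends. The end of molecule A lies at 0.2 kcal/mol against the start, which counts as level. The potential imitates ωB97M-V in def2-TZVPD.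

Now I take molecule B through the same motion. At the transition state N14 of molecule B faces C16 and N12 faces C15. On the edge where N14 of molecule B faces C16, the closest contact at the saddle point is C11···H16 at 2.24 Å. At the start the twist about C9-C10 of molecule B is about 75°, at the saddle point 0°, at the end about 80°. The group joined through C11-N14 of molecule B turns as well. That group is a phenyl ring, and it carries an outer phenyl ring opposite N14. My number here is a climb of 8.1 kcal/mol to the saddle point for molecule B. End minus start of molecule B comes to 0.0 kcal/mol, and the two count as level. Each molecule has one located transition state here, and more may exist.

I set the two climbs side by side. Molecule A has the higher barrier, 5.0 kcal/mol above that of molecule B. Then I check the rest of each drawing. In molecule A, the pyridine ring is fused to a six-membered ring whose oxygen sits on the carbon bonded to N3. That ring holds a carbon with a pair of methyl groups, and an amide leads from it to a methyl triazole. In molecule B, a trifluoromethyl group sits on the carbon bonded to N12, and a methylsulfonyl group sits on the outer phenyl ring. The molecules differ in more than the groups beside the axis.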